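`CC[C:3]1=[CH:9][C@@H:5](C)[N:7]=[N:8][CH2:2]1`

Start with what hangs on the ring. C5 carries a methyl group and one hydrogen, and it is a stereocentre as drawn. Its ring neighbours are C9, which has a single hydrogen, and N7. C3 carries the ethyl group and has no hydrogen. C2 is a plain methylene between C3 and N8. N7 and N8 carry no group at all. C3 and C9 share the ring's carbon-carbon double bond, and N7 and N8 share the nitrogen-nitrogen double bond. So one end of the azo unit sits on a carbon with a methyl group, the other end sits on a bare methylene, and the ring is unsymmetrical as drawn.

The step as drawn is `CC[C:3]1=[CH:9][C@@H:5](C)[N:7]=[N:8][CH2:2]1>>CC[C:3](/[CH:9]=[CH:5]/C)=[CH2:2].[N:7]#[N:8]`. The step drawn here, read from left to right, is a retro-Diels-Alder loss of dinitrogen from a 3,6-dihydropyridazine to a diene.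

Count the ring: C2, C3, C9, C5, N7 and N8, six atoms. On the right of the arrow that ring is gone. Dinitrogen stands alone, and the carbon chain runs from C2 through C3 and C9 to C5, with the ethyl group still on C3 and the methyl group still on C5. Two bonds break, C5-N7 and C2-N8. No bond forms between atoms that were apart. C5-C9 rises to a double bond, and so does C3-C2, while C9-C3 drops to a single bond. N8-N7 goes from the double bond drawn on the left to the triple bond drawn on the right.

What should happen, going by the structures alone? The forecaster reasoned that the loss of dinitrogen should be strongly downhill. It expected a single transition state with no intermediate, which would make the path one stage. The forecaster argued that the two breaking bonds should differ. Stretching C5-N7 should build partial radical character at a secondary allylic carbon, and the methyl group should help to stabilize it. C2-N8 would have no such extra help at its primary methylene. So C5-N7 should run ahead of C2-N8 inside the one concerted passage. The release of a very stable small molecule and a conjugated diene should also make the transition state early, closer to the reactant than to the products. The forecaster reasoned from cyclic azo compounds of this type to a figure for the barrier in electronic energy.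

Now walk the path from the reactant end. The things to watch are the two carbon-nitrogen bonds, with the energy alongside them. Unless something else is named, an energy here is an electronic energy at B3LYP-D3(BJ)/def2-SVP in the gas phase, and a barrier is counted from the minimum at the reactant end of the path. Bond orders are Wiberg bond orders in the IAO basis and charges are IAO charges.

How many stages does the path have? The blind forecast that the path would run in one stage holds: the path has a single stage.

Where on the path does the transition state lie? The transition state lies at 28% of the stretch of the path in which the bonds change. Look there at C5-N7 and C2-N8, each with its length and its bond order. 28% into the stretch of the path in which the bonds change, the electronic energy at B3LYP-D3(BJ)/def2-SVP in the gas phase stands at 9.5 kcal/mol above the minimum at the reactant end of the path; C5-N7 is 1.86 Å long (bond order 0.56), C2-N8 is 1.81 Å long (0.61).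

Now the height of the climb. The calculation gives a barrier in electronic energy above the minimum at the reactant end of the path at B3LYP-D3(BJ)/def2-SVP in the gas phase that comes to 9.5 kcal/mol. Next to it stands a barrier in electronic energy above the minimum at the reactant end of the path at ωB97M-V/def2-TZVP//B3LYP-D3(BJ)/def2-SVP in the gas phase that comes to 13.0 kcal/mol. The blind forecast of 24.0 kcal/mol for the barrier in electronic energy above the minimum at the reactant end of the path at B3LYP-D3(BJ)/def2-SVP in the gas phase came out 14.5 kcal/mol too high.

As for where the saddle point sits, the blind forecast that the transition state would be early holds: judged by how far the bond changes have come, the transition state is early.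

Do C5-N7 and C2-N8 change together or one after the other? The forecast that C5-N7 would change before C2-N8 along the path does not hold: along the path C5-N7 and C2-N8 change together. Each bond can be checked at the place where it is halfway through its change. C5-N7 reaches half of its change at 34% of the stretch of the path in which the bonds change, and C2-N8 reaches half of its change at 36% of that stretch. Back at the saddle point, C5-N7 and C2-N8 are about equally far along at the transition state.

What do the same two bonds look like past the top? 73% into the stretch of the path in which the bonds change, the electronic energy at B3LYP-D3(BJ)/def2-SVP in the gas phase stands at 11.1 kcal/mol below the minimum at the reactant end of the path; C5-N7 is 2.28 Å long (bond order 0.12), C2-N8 is 2.29 Å long (0.12).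

And close to the far edge of the stretch? 97% into that stretch the energy stands at -20.7 kcal/mol; C5-N7 is 2.47 Å long (bond order 0.06), C2-N8 is 2.53 Å long (0.06).

The point at 97% of that stretch is not the path's end: its energy stands 10.8 kcal/mol above the minimum at the product end of the path. In the calculation the step has a reaction energy of -31.5 kcal/mol in electronic energy between the minima at the two ends of the path at B3LYP-D3(BJ)/def2-SVP in the gas phase.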